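On seeing `C=CCOC(=C)COC` next to `C=CCCC(=O)COC`, the forecaster pictured six atoms passing electrons around a closed loop. The labelled reaction is `COC[C:5]([O:4][CH2:7][CH:1]=[CH2:6])=[CH2:2]>>COC[C:5](=[O:4])[CH2:2][CH2:6][CH:1]=[CH2:7]`. As drawn, O4-C7 breaks and C2-C6 forms. C5-O4 rises to a double bond and C7-C1 rises to a double bond. C2-C5 drops to a single bond and C1-C6 drops to a single bond. The reacting atoms form a ring of six atoms at the saddle point, and its shape is a boat.

How high would the barrier be? The forecaster reasoned that a boat should cost more than a chair. It reasoned that eclipsing along the two changing bonds would add a penalty to the chair value. The methoxymethyl group on C5 was thought to help only slightly, so the forecaster expected the overall picture to stay the same.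

Where would the saddle point lie? The forecaster argued that the new carbonyl group should be stronger than the enol ether that is given up. It concluded that the step should release energy and that the saddle point should therefore stand on the reactant side.

How long would the two changing bonds be? The forecaster expected the carbon-oxygen bond to be further along in breaking than the carbon-carbon bond in forming. It guessed a stretched carbon-oxygen distance and a carbon-carbon distance that would still be long.

Now to the calculation, geometry to begin with. In the starting ether the optimised structure has O4-C7 at 1.42 Å at the reactant end of the path. The saddle point shows O4-C7 at 1.94 Å at the transition state. On this distance, the forecast of 2.00 Å for O4-C7 is 0.06 Å longer than the calculated value and counts as a hit.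

The optimised ketone has C2-C6 at 1.53 Å at the product end of the path. The computed saddle point has C2-C6 at 2.40 Å at the transition state. The forecast of 2.25 Å for C2-C6 is 0.15 Å shorter than the calculated value and counts as a hit.

How far have the bonds come? A word on the measures: bond orders are Wiberg bond orders in the IAO basis and charges are IAO charges, at B3LYP-D3(BJ)/def2-SVP. By these measures O4-C7 has covered 55% of the way to its product bond order at the transition state, and C2-C6 has covered 30% of the way to its product bond order. Across the pair, the two forming and breaking bonds have made 42% of their change in bond order on average. The calculation also assigns a synchronicity of 0.70 at the transition state, and the path runs in one stage. Regarding the place of the saddle point along the path, the blind forecast that the transition state would be early does not hold: the saddle point is central.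

What remains is the energy. For what comes next, the level is ωB97M-V/def2-TZVP//B3LYP-D3(BJ)/def2-SVP in the gas phase and the energies are given in free energy (low modes after Grimme, 1 M), unless something else is named; a barrier is counted from the minimum at the reactant end of the path. From one minimum to the other the calculation finds a -19.8 kcal/mol reaction energy in free energy (low modes after Grimme, 1 M) between the minima at the two ends of the path at ωB97M-V/def2-TZVP//B3LYP-D3(BJ)/def2-SVP in the gas phase. The boat path has a barrier in free energy (low modes after Grimme, 1 M) above the minimum at the reactant end of the path at ωB97M-V/def2-TZVP//B3LYP-D3(BJ)/def2-SVP in the gas phase that comes to 33.0 kcal/mol. For the height of the climb, the blind forecast of 33.0 kcal/mol for the barrier in free energy (low modes after Grimme, 1 M) above the minimum at the reactant end of the path at ωB97M-V/def2-TZVP//B3LYP-D3(BJ)/def2-SVP in the gas phase is exactly the calculated value and counts as a hit.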